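Notes on the two ways these partners can add to each other.

Start with the ylide `C/[N+:1]([CH2-:4])=[CH:2]/c1ccc([N+](=O)[O-])cc1`. N1 carries a methyl group and the formal plus charge, and it is bonded to both carbon ends. C4 is a bare methylene end with the formal minus charge. C2 is double-bonded to N1 and carries one hydrogen and the para-nitrophenyl ring. Now the alkyne `C[C:9]#[CH:3]`: C9 carries a methyl group and C3 carries only a hydrogen. Each partner brings one carbon with a substituent and one without, and that is the whole fork.

One route, the substituted carbon at unsubstituted carbon path, runs `C/[N+:1]([CH2-:4])=[CH:2]/c1ccc([N+](=O)[O-])cc1.C[C:9]#[CH:3]>>C[N:1]1[CH2:4][C:9](C)=[CH:3][C@H:2]1c1ccc([N+](=O)[O-])cc1`. Here C2-C3 forms and C4-C9 forms. The other route, the substituted carbon at substituted carbon path, runs `C/[N+:1]([CH2-:4])=[CH:2]/c1ccc([N+](=O)[O-])cc1.C[C:9]#[CH:3]>>C[N:1]1[CH2:4][CH:3]=[C:9](C)[C@H:2]1c1ccc([N+](=O)[O-])cc1`. Here C2-C9 forms and C4-C3 forms. Both products are five-membered rings holding the nitrogen, and in both the N1-C2 double bond drops to a single bond and the triple bond of the alkyne ends up as the double bond of the ring. They differ in where the methyl group sits: in the second product it stands on the ring carbon next to the aryl-bearing carbon.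

What can be argued from the drawings alone? The forecaster reasoned that the ylide would be the electron-rich partner and the alkyne the electron-poor one. It reasoned that the filled orbital of the ylide and the empty orbital of the alkyne should control the outcome. The forecaster thought that the nitrophenyl group would draw density onto C2, and that the filled orbital should therefore be largest on the bare C4. It expected that the methyl group would push density onto C9, and that the empty orbital should be largest on C3, but this premise is probably mistaken, since a methyl group pushes an alkyne's π density to the far carbon, here C3. On that premise, the forecaster judged that the best overlap should pair C4 with C3. It thought that a methyl group beside the aryl-bearing carbon would bring a penalty, but it judged that this should leave the preference standing. The forecaster expected that the substituted carbon at substituted carbon path would have the lower barrier.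

Energies are given in electronic energy at ωB97M-V/def2-TZVP//B3LYP-D3(BJ)/def2-SVP in the gas phase and a barrier is counted from the separated molecules, unless something else is named. On the two barriers, the blind forecast that the substituted carbon at substituted carbon path would have the lower barrier does not hold: the barrier in electronic energy above the separated molecules at ωB97M-V/def2-TZVP//B3LYP-D3(BJ)/def2-SVP in the gas phase on the substituted carbon at unsubstituted carbon path, 4.4 kcal/mol, and that on the substituted carbon at substituted carbon path, 4.3 kcal/mol, are about the same.

Now each saddle point in turn, starting with the distances between the reacting carbons. C2-C3 at the transition state of the substituted carbon at unsubstituted carbon path, 2.46 Å, is longer than C4-C9, 2.35 Å. To talk about how far the bonds have come, one convention: by bond order is meant the Wiberg bond order in the IAO basis, at B3LYP-D3(BJ)/def2-SVP. On average the two forming bonds stand at 23% of their change in bond order at the transition state of the substituted carbon at unsubstituted carbon path. Bond by bond, at the transition state of the substituted carbon at unsubstituted carbon path, C4-C9 and C2-C3 are about equally far along.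

The other saddle point gets the same two questions. C4-C3 at the transition state of the substituted carbon at substituted carbon path, 2.25 Å, is shorter than C2-C9, 2.67 Å. On average the two forming bonds stand at 22% of their change in bond order at the transition state of the substituted carbon at substituted carbon path.

Back to the common zero for the verdict: the barrier in electronic energy above the separated molecules at ωB97M-V/def2-TZVP//B3LYP-D3(BJ)/def2-SVP in the gas phase of the substituted carbon at substituted carbon path and that of the substituted carbon at unsubstituted carbon path lie 0.1 kcal/mol apart, which counts as about the same. The substituted carbon at substituted carbon path and the substituted carbon at unsubstituted carbon path lie too close to name a winner.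

The two products come next, each measured against the separated partners: the reaction energy in electronic energy between the separate, relaxed molecules of the two sides at ωB97M-V/def2-TZVP//B3LYP-D3(BJ)/def2-SVP in the gas phase on the substituted carbon at unsubstituted carbon path, -82.5 kcal/mol, and that on the substituted carbon at substituted carbon path, -83.1 kcal/mol, are about the same.

Then the position of the saddle points along the path, where the transition state is early in both paths. Setting the two forming bonds side by side, the mean share of their change in bond order that the two forming bonds have made at the transition state of the substituted carbon at unsubstituted carbon path, 23%, and that at the transition state of the substituted carbon at substituted carbon path, 22%, are about the same.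

The balance between the two forming bonds is a separate question, and there the synchronicity at the transition state of the substituted carbon at unsubstituted carbon path, 0.91, is larger than that at the transition state of the substituted carbon at substituted carbon path, 0.73.

Last comes a second pair of barriers to keep beside the first: the barrier in electronic energy above the separated molecules at B3LYP-D3(BJ)/def2-SVP in the gas phase on the substituted carbon at substituted carbon path, 1.4 kcal/mol, is lower than that on the substituted carbon at unsubstituted carbon path, 2.9 kcal/mol.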